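In the reactant `C=[C:8]=[C:6]([OH:5])[CH:7]=[C:1]=[NH:3]` the hydroxyl group O5 sits on C6, which bears no hydrogen and has two carbon neighbours. One is C8, double-bonded to C6 and to a terminal methylene carbon. The other is C7, which bears one hydrogen and is joined to C6 by a single bond as drawn. C7 is double-bonded to C1, and C1 is double-bonded to N3, which bears one hydrogen; C1 has no substituent beyond these two neighbours. The heavy-atom chain is unbranched apart from O5, and C1 and C6 stand one carbon apart, linked through C7. The step with its labels is `C=[C:8]=[C:6]([OH:5])[CH:7]=[C:1]=[NH:3]>>[H]/[N:3]=[C:1](\[OH:5])[CH:7]=[C:6]=[C:8]=C`. A class here gathers steps in which the same bonds change; in this step a carbon-oxygen bond forms, a carbon-oxygen bond breaks, a carbon-carbon single bond becomes a double bond and a carbon-carbon double bond becomes a single bond; its fellow members are steps that start from one molecule, from two public data sets, recomputed here. The class takes in which changing bonds share an atom and leaves out all else in a structure; in size the members go up to 10 non-hydrogen atoms. The hydroxyl group changes carbon: the C1-O5 bond forms and the O5-C6 bond breaks. C1-C7 drops to a single bond, and C7-C6 rises to a double bond. At the saddle point O5, C6, C7 and C1 form a four-membered ring, with N3 and C8 outside it. In the product `[H]/[N:3]=[C:1](\[OH:5])[CH:7]=[C:6]=[C:8]=C` C1 now bears the hydroxyl group beside its double bond to N3, and C7, C6, C8 and the methylene carbon make a run of three consecutive double bonds. Geometries from B3LYP-D3(BJ)/def2-SVP; on them electronic energies in the gas phase, barriers from the minimum at the reactant end of the path. -2.9 kcal/mol: by so much this step's barrier moves from M06-2X/def2-TZVP, 59.0 kcal/mol, to ωB97M-V/def2-TZVP, 56.1 kcal/mol. Of its class 302 steps are computed alike: for them that move has a median of -3.6 kcal/mol, and eight of ten lie between -4.7 kcal/mol and -2.9 kcal/mol: this step lies at the upper edge of that span. An estimate for a next step of the class computed alike: its barrier at M06-2X/def2-TZVP and the class's median on top, 1.1 kcal/mol either way, for the barrier at ωB97M-V/def2-TZVP; eight of ten or more of the counted steps bear that out. Taken as it is, this step's barrier at M06-2X/def2-TZVP misses the one at ωB97M-V/def2-TZVP by 2.9 kcal/mol; adding the median gives 55.4 kcal/mol and leaves 0.7 kcal/mol: within the allowance. This step is one of the 302 steps counted.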